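Two groups flank the chain of `Cl[C:8]#[N+:1][N-:5]c1ccccc1`: chlorine sits on C8 and a phenyl group sits on N5, with N1 between them. In `COC(=O)OC[C:7]#[CH:9]` a hydrogen sits on C9, and C7 carries a methylene group tied to the methyl carbonate. The reaction as drawn is `Cl[C:8]#[N+:1][N-:5]c1ccccc1.COC(=O)OC[C:7]#[CH:9]>>COC(=O)OC[c:7]1[c:8](Cl)[n:1][n:5](-c2ccccc2)[cH:9]1`. The step drawn here, read from left to right, is a 1,3-dipolar cycloaddition of a nitrile imine to an alkyne. The bonds C8-C7 and N5-C9 form, and the product holds a five-membered ring with chlorine on C8 and the phenyl group on N5. At the transition state the reacting atoms form a ring of five atoms.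

How high should this step stand? The forecaster reasoned that the nitrile imine should be a very reactive partner for an essentially unactivated alkyne. It reasoned that joining C8 to the internal carbon C7 should cost more than the opposite orientation. It expected a barrier above that of the other orientation. For the energy of the whole step, the forecaster reasoned that two pi bonds and a high-energy dipole would be traded for two sigma bonds and an aromatic ring. It expected a strongly exothermic step.

For what follows, unless something else is named, barriers are counted from the separated molecules and given in electronic energy, in the gas phase, at ωB97M-V/def2-TZVP//B3LYP-D3(BJ)/def2-SVP. The calculation finds a 3.8 kcal/mol barrier at ωB97M-V/def2-TZVP//B3LYP-D3(BJ)/def2-SVP in the gas phase, in electronic energy, above the separated molecules. The blind forecast of 14.0 kcal/mol for the barrier in electronic energy above the separated molecules at ωB97M-V/def2-TZVP//B3LYP-D3(BJ)/def2-SVP in the gas phase proved 10.2 kcal/mol too high.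

This electronic figure is one of several that describe the same saddle point. Zero-point energy is the vibrational energy that a molecule keeps even at absolute zero. Counting that term gives a 4.3 kcal/mol barrier at ωB97M-V/def2-TZVP//B3LYP-D3(BJ)/def2-SVP in the gas phase, in electronic energy with zero-point energy, above the separated molecules. Enthalpy brings a 4.2 kcal/mol barrier at ωB97M-V/def2-TZVP//B3LYP-D3(BJ)/def2-SVP in the gas phase, in enthalpy, above the separated molecules. Going from electronic energy to enthalpy at B3LYP-D3(BJ)/def2-SVP in the gas phase moves the barrier, counted from the separated molecules, by 0.4 kcal/mol: the two values count as about the same.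

Free energy comes next, and its harmonic treatment yields a 16.3 kcal/mol barrier at ωB97M-V/def2-TZVP//B3LYP-D3(BJ)/def2-SVP in the gas phase, in free energy (harmonic, 1 atm), above the separated molecules. Going from electronic energy to free energy (harmonic, 1 atm) at B3LYP-D3(BJ)/def2-SVP in the gas phase raises the barrier, counted from the separated molecules, by 12.5 kcal/mol. With the low modes handled after Grimme, the figure stands at a 17.9 kcal/mol barrier at ωB97M-V/def2-TZVP//B3LYP-D3(BJ)/def2-SVP in the gas phase, in free energy (low modes after Grimme, 1 atm), above the separated molecules. The standard state is the remaining choice, and the harmonic treatment there gives a 14.4 kcal/mol barrier at ωB97M-V/def2-TZVP//B3LYP-D3(BJ)/def2-SVP in the gas phase, in free energy (harmonic, 1 M), above the separated molecules. The low-mode treatment gives a 16.1 kcal/mol barrier at ωB97M-V/def2-TZVP//B3LYP-D3(BJ)/def2-SVP in the gas phase, in free energy (low modes after Grimme, 1 M), above the separated molecules.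

The step ends with a -120.7 kcal/mol reaction energy at ωB97M-V/def2-TZVP//B3LYP-D3(BJ)/def2-SVP in the gas phase, in electronic energy, between the separate, relaxed molecules of the two sides. The blind forecast of -85.0 kcal/mol for the reaction energy in electronic energy between the separate, relaxed molecules of the two sides at ωB97M-V/def2-TZVP//B3LYP-D3(BJ)/def2-SVP in the gas phase proved 35.7 kcal/mol too high. The path spans a -111.9 kcal/mol reaction energy at ωB97M-V/def2-TZVP//B3LYP-D3(BJ)/def2-SVP in the gas phase, in electronic energy, between the minima at the two ends of the path. The calculation also yields a -106.2 kcal/mol reaction energy at B3LYP-D3(BJ)/def2-SVP in the gas phase, in electronic energy, between the minima at the two ends of the path.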